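The forecaster had the structures, the bonds that change, the level, the medium and the question, and it had no number of the calculation. The step as drawn is `C/[C:3](=[N:5]\CC#N)[O:6][c:9]1ccccc1>>C[C:3]([N:5](CC#N)[c:9]1ccccc1)=[O:6]`. As drawn, from left to right, this step is a Chapman rearrangement. In the reactant the phenyl ring is attached through its carbon C9 to O6. O6 is bonded to C3, and C3 carries a methyl group and a double bond to N5, which bears the cyanomethyl group. In the product the ring stands on N5, and C3 carries a double bond to O6. C9-N5 forms and C9-O6 breaks. In the same step O6-C3 rises to a double bond and C3-N5 drops to a single bond.

The forecaster pictured the lone pair of N5 attacking C9 as the bond from C9 to O6 gave way. It reasoned that negative charge would build up in the migrating ring at the saddle point. The forecaster thought that no substituent on the ring would stabilise that charge, and it reasoned that the barrier would climb on that account. The forecaster argued that the cyanomethyl group would pull electron density from the nitrogen and dull its attack, pushing the barrier up further. It expected the amide carbonyl to drive the step, but it judged that the geometry would deny the nitrogen a favourable line of approach. For the saddle point the forecaster expected two long partial bonds of similar length. It reasoned that C9-N5 would be the longer of the two, nitrogen being the larger and less electronegative atom. It pictured C9 roughly midway between oxygen and nitrogen at the moment of greatest ring charge. The forecaster concluded that stretched bonds and a distorted ring would make the transition state central.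

The energies come first. The level is M06-2X/def2-TZVP//B3LYP-D3(BJ)/def2-SVP in the gas phase and the energies are given in electronic energy, unless something else is named; a barrier is counted from the reactant at its lowest located minimum. For the two ends of the step, the calculation has a reaction energy of -17.6 kcal/mol in electronic energy between the separate, relaxed molecules of the two sides at M06-2X/def2-TZVP//B3LYP-D3(BJ)/def2-SVP in the gas phase. The climb between them has been evaluated with several functionals. On the geometries optimised at B3LYP-D3(BJ)/def2-SVP, the saddle point's and those of the minima on both sides, the barrier in electronic energy above the reactant at its lowest located minimum in the gas phase comes to 42.6 kcal/mol at B3LYP-D3(BJ)/def2-SVP, 43.1 kcal/mol at B3LYP/6-31G(d), 44.1 kcal/mol at ωB97X-D/def2-SVP, 44.4 kcal/mol at ωB97X-D/def2-TZVP and 47.5 kcal/mol at M06-2X/def2-TZVP. The blind forecast of 40.0 kcal/mol for the barrier in electronic energy above the reactant at its lowest located minimum at M06-2X/def2-TZVP//B3LYP-D3(BJ)/def2-SVP in the gas phase came out 7.5 kcal/mol too low.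

A solvent continuum can be laid over the same path. Going from the gas phase to the SMD (solvation model based on density) continuum model of toluene at B3LYP-D3(BJ)/def2-SVP, in electronic energy, lowers the barrier, counted from the reactant at its lowest located minimum, by 1.3 kcal/mol. Going from the gas phase to the SMD (solvation model based on density) continuum model of acetonitrile at B3LYP-D3(BJ)/def2-SVP, in electronic energy, lowers the barrier, counted from the reactant at its lowest located minimum, by 1.7 kcal/mol.

The geometry of the saddle point comes next, beginning on the oxygen side of the migrating carbon. The path opens with C9-O6 measuring 1.39 Å at the reactant end of the path, and the optimised saddle point has C9-O6 measuring 1.76 Å at the transition state. The forecast of 1.90 Å for C9-O6 came out 0.14 Å too long, which counts as a hit. The nitrogen side is read from the other end of the path, which finishes with C9-N5 measuring 1.43 Å at the product end of the path, and the saddle point has C9-N5 measuring 1.87 Å at the transition state. The forecast of 1.98 Å for C9-N5 came out 0.11 Å too long, which counts as a hit.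

Electron distribution and bonding at the saddle point remain. Bond orders are Wiberg bond orders in the IAO basis and charges are IAO charges, at B3LYP-D3(BJ)/def2-SVP. On the oxygen that gives up the ring, the calculation has O6 with a charge of -0.31 e at the reactant end of the path and O6 with a charge of -0.38 e at the transition state. On the nitrogen that receives it, the same two places show N5 with a charge of -0.35 e at the reactant end of the path and N5 with a charge of -0.27 e at the transition state. The bonds to the migrating carbon show a C9-N5 bond order of 0.49 and a C9-O6 bond order of 0.53. Within the amide unit the saddle point has an O6-C3 bond order of 1.33 and a C3-N5 bond order of 1.50. How far has the step come at this point? C9-N5 stands at 48% of its change in bond order, and C9-O6 stands at 45% of its change in bond order. The two forming and breaking bonds have made 46% of their change in bond order on average. The path has a single stage. The blind forecast that the transition state would be central holds: this is a central transition state.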